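I begin with what the forecaster could see. It saw the structures, the bonds that change, the level and the medium. It saw no number of the calculation, no length and no energy. I have the same drawing in front of me: `F[C:6]([CH:5]=[C:10]=[O:4])=[O:2].C[C:1]#[C:9]C>>C[c:1]1[o:2][c:6](F)[cH:5][c:10](=[O:4])[c:9]1C`. As drawn, from left to right, this step is a [4+2] cycloaddition of an alpha-oxoketene with an alkyne to a 4H-pyran-4-one. Partner A is `[O:4]=[C:10]=[CH:5][C:6](=[O:2])F`, which bears O2, O4, C5, C6 and C10, and partner B is `C[C:1]#[C:9]C`, which bears C1 and C9.

I read the drawing atom by atom. C6 bears the fluorine and is double-bonded to O2. C6 is joined to C5, and C5 is double-bonded to C10. C10 is double-bonded to O4. C1 and C9 share the triple bond, and each bears a methyl group. Two bonds must form: O2-C1 and C10-C9. The product is a ring of six atoms. That much is plain from the drawing. Now I go through the forecaster's reasoning, one step at a time.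

The forecaster reasoned that C10 was the strongly electrophilic centre. It thought the fluorine on C6 would strengthen that character. C9 should reach for C10 first. O2 should close onto C1 only later. The forecaster expected the carbon-carbon bond to be advanced at the saddle point. It expected the carbon-oxygen bond to be still long. The forecaster reasoned that an alkyne would react less readily than an alkene because its linear geometry would have to bend. It judged that this bending would show in the barrier. The forecaster judged that the saddle point would lie before the midpoint for the slower bond. It expected fair development along the faster bond. The forecaster concluded that the transition state would be central. The forecaster guessed a distance for each forming bond and a height for the barrier.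

Now I turn to the calculation and take one question at a time. Before any energy, I fix one convention: energies are given in electronic energy at ωB97M-V/def2-TZVP//B3LYP-D3(BJ)/def2-SVP in the gas phase, unless something else is named, and a barrier is counted from the separated molecules.

Which orbitals face each other across the smallest gap? I start with the pair that has partner B giving and partner A receiving. Partner B offers the HOMO of partner B at -6.8 eV at B3LYP-D3(BJ)/def2-SVP. Partner A offers the LUMO of partner A at -2.3 eV at B3LYP-D3(BJ)/def2-SVP. The gap from the HOMO of partner A to the LUMO of partner B at B3LYP-D3(BJ)/def2-SVP, 9.4 eV, is larger than the gap from the HOMO of partner B to the LUMO of partner A at B3LYP-D3(BJ)/def2-SVP, 4.5 eV.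

Next comes the price of reaching the saddle point. I split it into what each molecule pays and what the pair recovers. The 30.3 kcal/mol of electronic energy to distort partner A, the 16.5 kcal/mol of electronic energy to distort partner B and the electronic interaction energy of -33.5 kcal/mol between them add up to the barrier of 13.3 kcal/mol in electronic energy above the separated molecules at B3LYP-D3(BJ)/def2-SVP in the gas phase.

I still need the barrier at the reference level. The calculation gives a barrier of 20.7 kcal/mol in electronic energy above the separated molecules at ωB97M-V/def2-TZVP//B3LYP-D3(BJ)/def2-SVP in the gas phase. The blind forecast of 23.0 kcal/mol for the barrier in electronic energy above the separated molecules at ωB97M-V/def2-TZVP//B3LYP-D3(BJ)/def2-SVP in the gas phase came out 2.3 kcal/mol too high. The step as a whole comes with a -42.6 kcal/mol reaction energy in electronic energy between the separate, relaxed molecules of the two sides at ωB97M-V/def2-TZVP//B3LYP-D3(BJ)/def2-SVP in the gas phase.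

Energy is settled, so I move to the geometry, taking the carbon-carbon contact to begin with. The optimised structure has a C10-C9 distance of 1.78 Å at the transition state. The forecast of 2.15 Å for C10-C9 came out 0.37 Å too long. The path ends with a C10-C9 distance of 1.49 Å at the product end of the path.

Now the oxygen side. The saddle structure shows an O2-C1 distance of 2.44 Å at the transition state. The forecast of 2.55 Å for O2-C1 came out 0.11 Å too long, which counts as a hit. The finished ring holds an O2-C1 distance of 1.38 Å at the product end of the path.

Distances are one measure, and I want a second. Bond orders and charges come next, and the bond orders are of Wiberg's kind, in the IAO basis and the charges are IAO charges, at B3LYP-D3(BJ)/def2-SVP. The saddle point carries a bond order of 0.57 for C10-C9 at the transition state and a bond order of 0.09 for O2-C1. Partner A shows a bond order of 1.22 for C6-C5, a bond order of 1.39 for C5-C10 and a bond order of 1.68 for O2-C6. Partner B shows a bond order of 2.24 for C1-C9. On partner B I note a charge of -0.05 e on C1 at the reactant end of the path and a charge of 0.19 e on C1 at the transition state. Its other triple-bonded carbon has a charge of -0.08 e on C9 at the reactant end of the path and a charge of -0.05 e on C9 at the transition state.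

One question remains: where on the path does the saddle point stand? The path runs in one stage. Along the path C10-C9 changes before O2-C1. C10-C9 has made 55% of its change in bond order at the transition state. O2-C1 has made 9% of its change in bond order. The two forming bonds have made 32% of their change in bond order on average. The blind forecast that the transition state would be central does not hold: the transition state is early.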